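Start from the drawing, `C[c:8]1[cH:4][cH:9]c(=O)o[cH:5]1.C[C:1]#[C:7]C=O>>C[C:8]1=[CH:4][C@@H:9]2C(=O)O[C@H:5]1[C:1](C)=[C:7]2C=O`. In the ring, C8 carries a methyl group, C5 stands next to the ring oxygen and C9 stands next to the ester carbonyl carbon, with C4 between C9 and C8. On the alkyne, C1 carries a methyl group and C7 carries the aldehyde group. Two bonds form: C9-C7 and C5-C1. C4-C8 rises to a double bond, while C9-C4 and C8-C5 each drop to a single bond. C7-C1 is drawn triple on the left and double on the right. The ester link stays in the product as a bridge between C5 and C9.

As drawn, from left to right, this step is a Diels-Alder reaction of a 2-pyrone with an alkyne.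

What should the climb look like from the structures alone? The forecaster reasoned that the ring ester group left the diene poor in electrons. It thought that the ring would also give up some stabilization of its own on the way to the saddle point. The forecaster expected both partners to be on the electron-poor side, so that no strong polarity mismatch would speed the step. For the overall energy, the forecaster reasoned that two new sigma bonds in place of two pi bonds would release energy, but that the ring's lost stabilization and the bridged skeleton would pay some of it back.

Now the numbers: energies are given in electronic energy at ωB97M-V/def2-TZVP//B3LYP-D3(BJ)/def2-SVP in the gas phase, unless something else is named, and a barrier is counted from the separated molecules. The calculation gives a 21.5 kcal/mol barrier in electronic energy above the separated molecules at ωB97M-V/def2-TZVP//B3LYP-D3(BJ)/def2-SVP in the gas phase. On the height of the climb, the blind forecast of 25.0 kcal/mol for the barrier in electronic energy above the separated molecules at ωB97M-V/def2-TZVP//B3LYP-D3(BJ)/def2-SVP in the gas phase came out 3.5 kcal/mol too high.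

Next, the same geometries go through other levels: the barrier in electronic energy above the separated molecules in the gas phase, always with the saddle point and the minima on both sides as optimised at B3LYP-D3(BJ)/def2-SVP, comes to 17.5 kcal/mol at B3LYP-D3(BJ)/def2-SVP, 20.0 kcal/mol at B3LYP-D3(BJ)/def2-TZVP, 19.9 kcal/mol at M06-2X/6-311+G(d,p), 14.9 kcal/mol at PBE0-D3(BJ)/def2-SVP and 21.5 kcal/mol at ωB97M-V/def2-TZVP. Three shifts go with that comparison, each counted from the level that supplied the geometries. Set against B3LYP-D3(BJ)/def2-SVP, B3LYP-D3(BJ)/def2-TZVP//B3LYP-D3(BJ)/def2-SVP raises the barrier, counted from the separated molecules, by 2.5 kcal/mol, both in electronic energy in the gas phase. The second shift has the opposite partner close by in size: set against B3LYP-D3(BJ)/def2-SVP, M06-2X/6-311+G(d,p)//B3LYP-D3(BJ)/def2-SVP raises the barrier, counted from the separated molecules, by 2.4 kcal/mol, both in electronic energy in the gas phase. The third runs the other way: set against B3LYP-D3(BJ)/def2-SVP, PBE0-D3(BJ)/def2-SVP//B3LYP-D3(BJ)/def2-SVP lowers the barrier, counted from the separated molecules, by 2.6 kcal/mol, both in electronic energy in the gas phase.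

Now the medium, with two continuum models for each of two solvents. Going from the gas phase to a conductor-like polarizable continuum model of acetonitrile at B3LYP-D3(BJ)/def2-SVP, in electronic energy, moves the barrier, counted from the separated molecules, by 0.2 kcal/mol, which counts as about the same, and going from the gas phase to the SMD (solvation model based on density) continuum model of acetonitrile at B3LYP-D3(BJ)/def2-SVP, in electronic energy, moves the barrier, counted from the separated molecules, by 0.0 kcal/mol, which counts as about the same. The second solvent gets the same two treatments. Going from the gas phase to a conductor-like polarizable continuum model of toluene at B3LYP-D3(BJ)/def2-SVP, in electronic energy, moves the barrier, counted from the separated molecules, by 0.1 kcal/mol, which counts as about the same, and going from the gas phase to the SMD (solvation model based on density) continuum model of toluene at B3LYP-D3(BJ)/def2-SVP, in electronic energy, moves the barrier, counted from the separated molecules, by 0.6 kcal/mol, which counts as about the same.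

Where does the step lead? The path ends with a reaction energy in electronic energy between the minima at the two ends of the path at ωB97M-V/def2-TZVP//B3LYP-D3(BJ)/def2-SVP in the gas phase that comes to -37.7 kcal/mol. Beside it stands a reaction energy in electronic energy between the minima at the two ends of the path at B3LYP-D3(BJ)/def2-SVP in the gas phase that comes to -34.8 kcal/mol. Next comes a reaction energy in electronic energy between the separate, relaxed molecules of the two sides at ωB97M-V/def2-TZVP//B3LYP-D3(BJ)/def2-SVP in the gas phase that comes to -43.9 kcal/mol. The blind forecast of -18.0 kcal/mol for the reaction energy in electronic energy between the separate, relaxed molecules of the two sides at ωB97M-V/def2-TZVP//B3LYP-D3(BJ)/def2-SVP in the gas phase came out 25.9 kcal/mol too high.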